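Two bonds have to break in `COC(=O)[C:6]1=[CH:3][C@@H:2]2C[C@](C)(CO)[C@H:4]1[O:1][C:9]2=O>>COC(=O)[C:6]1=[CH:4][C@@](C)(CO)C[CH:2]=[CH:3]1.O=[C:9]=[O:1]`: C2-C9 and C4-O1. No new pair of atoms gets joined. As drawn, from left to right, this step is a retro-Diels-Alder loss of carbon dioxide from the bicyclic adduct of a 2-pyrone and an alkene.

I read the reactant now. It holds a six-membered carbon ring with a two-atom bridge across it. The ring runs through C6, C3, C2, a methylene carbon, the carbon with the methyl and hydroxymethyl groups, and C4. C6 and C3 share the double bond of the ring. C6 also carries the methyl ester group. The bridge links C2 to C4 through C9 and O1. C9 is a carbonyl carbon, and O1 is the oxygen joined to C4.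

Now the other side. C9 and O1 leave as carbon dioxide, `O=[C:9]=[O:1]`, and O1-C9 rises to a double bond. The ring stays as the diene `COC(=O)[C:6]1=[CH:4][C@@](C)(CO)C[CH:2]=[CH:3]1`. C2-C3 rises to a double bond. C6-C4 rises to a double bond as well. C3-C6 drops to a single bond. The methyl and hydroxymethyl groups stay on their carbon, and the ester group stays on C6. That settles the bookkeeping.

I need two conventions for the path. By bond order is meant the Wiberg bond order in the IAO basis. The level is B3LYP-D3(BJ)/def2-SVP in the gas phase and the energies are given in electronic energy, unless something else is named; a barrier is counted from the minimum at the reactant end of the path.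

I take the two breaking bonds, C2-C9 and C4-O1, and look at them on the path. At 27% of the stretch of the path in which the bonds change the electronic energy at B3LYP-D3(BJ)/def2-SVP in the gas phase is 24.5 kcal/mol above the minimum at the reactant end of the path, with C2-C9 at 1.60 Å (bond order 0.84), C4-O1 at 1.91 Å (0.62).

Where does the transition state lie? The transition state lies at 52% of the stretch of the path in which the bonds change.

How high does it stand? The calculation gives a barrier of 32.4 kcal/mol in electronic energy above the minimum at the reactant end of the path at B3LYP-D3(BJ)/def2-SVP in the gas phase. Right beside it I note a barrier of 39.0 kcal/mol in electronic energy above the minimum at the reactant end of the path at ωB97M-V/def2-TZVP//B3LYP-D3(BJ)/def2-SVP in the gas phase.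

How far have the bond changes come there? Judged by how far the bond changes have come at the transition state, 55% on average (under 40% early, over 60% late), the transition state is central; the per cent of the stretch says where it lies on the way, which is another measure.

Do C4-O1 and C2-C9 change together, or one after the other? Along the path C2-C9 lags behind C4-O1. The path runs in one stage.

At what point does each of the two get halfway? C4-O1 reaches half of its change at 40% of the stretch of the path in which the bonds change, and C2-C9 reaches half of its change at 57% of that stretch.

Now I go back to C2-C9 and C4-O1, beyond the transition state. At 77% of the stretch of the path in which the bonds change the electronic energy at B3LYP-D3(BJ)/def2-SVP in the gas phase is 23.5 kcal/mol above the minimum at the reactant end of the path, with C2-C9 at 2.15 Å (bond order 0.20), C4-O1 at 2.30 Å (0.08). At 77% of that stretch the path is not yet at its end: the energy there lies 31.6 kcal/mol above the minimum at the product end of the path. The step as a whole comes to a reaction energy of -8.1 kcal/mol in electronic energy between the minima at the two ends of the path at B3LYP-D3(BJ)/def2-SVP in the gas phase.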